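Student: When someone quotes a barrier for this cycloaddition, how firmly does that number belong to the level it was obtained at?

Tutor: Let us start with the two molecules as drawn. The diene `Br[C:1]([CH:4]=[CH2:5])=[CH2:3]` carries a bromine atom on C1, an inner carbon of the four-carbon chain; C3 and C5 are its two methylene ends, and C4 bears only a hydrogen. The partner is `C[CH:8]=[O:9]`, where the carbonyl carbon C8 holds a methyl group and a hydrogen and is doubly bonded to O9. The product `C[C@H:8]1[CH2:3][C:1](Br)=[CH:4][CH2:5][O:9]1` is a six-membered ring with one oxygen in it. Reading across the arrow, two bonds form: C3-C8 is a new bond between carbons, and C5-O9 is a new bond from the other methylene end to oxygen. C3-C1 drops to a single bond, C4-C5 drops to a single bond, and C8-O9 drops to a single bond, while C1-C4 rises to a double bond, with the bromine still on C1. At the saddle point the reacting atoms form a ring of six, and the approach located is the exo one.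

The saddle point and the minima on both sides were optimised at B3LYP-D3(BJ)/def2-SVP; every other level is a single point on those structures. What is open, then? How high is the barrier at the geometry's own level, what does each of the other two levels make of it, and what do they make of the reaction energy?

A convention comes before any energy: energies are given in electronic energy at B3LYP-D3(BJ)/def2-SVP in the gas phase, unless something else is named, and a barrier is counted from the separated molecules.

As for the barriers, with the saddle point and the minima on both sides kept as optimised at B3LYP-D3(BJ)/def2-SVP, the barrier in electronic energy above the separated molecules in the gas phase comes to 21.4 kcal/mol at B3LYP-D3(BJ)/def2-SVP, 26.5 kcal/mol at M06-2X/def2-TZVP and 21.6 kcal/mol at PBE0-D3(BJ)/def2-TZVP.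

Now the reaction energies. The geometry's own level yields a -28.2 kcal/mol reaction energy in electronic energy between the separate, relaxed molecules of the two sides at B3LYP-D3(BJ)/def2-SVP in the gas phase. The first single point returns a -29.3 kcal/mol reaction energy in electronic energy between the separate, relaxed molecules of the two sides at M06-2X/def2-TZVP//B3LYP-D3(BJ)/def2-SVP in the gas phase. The second has a -31.9 kcal/mol reaction energy in electronic energy between the separate, relaxed molecules of the two sides at PBE0-D3(BJ)/def2-TZVP//B3LYP-D3(BJ)/def2-SVP in the gas phase.

That leaves the shifts of the barrier against the geometry's own level, taken in the same order. In electronic energy in the gas phase, the change from B3LYP-D3(BJ)/def2-SVP to M06-2X/def2-TZVP//B3LYP-D3(BJ)/def2-SVP raises the barrier, counted from the separated molecules, by 5.1 kcal/mol. In electronic energy in the gas phase, the change from B3LYP-D3(BJ)/def2-SVP to PBE0-D3(BJ)/def2-TZVP//B3LYP-D3(BJ)/def2-SVP moves the barrier, counted from the separated molecules, by 0.2 kcal/mol, which counts as about the same.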